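Bonds to make and break, as drawn: `C[C:2](C)=[CH2:7].O=[N+]([O-])c1cccc([C:1](=[O:6])[O:4][OH:9])c1>>C[C:2]1(C)[CH2:7][O:9]1.O=[N+]([O-])c1cccc([C:1]([OH:6])=[O:4])c1`. The step drawn here, read from left to right, is an epoxidation of an alkene by a peracid (the Prilezhaev reaction).

Three bonds form: C7-O9, C2-O9 and H9-O6. Two break: O9-H9 and O9-O4. Three more change order in the drawing: C7-C2 drops to a single bond, O4-C1 rises to a double bond, and C1-O6 drops to a single bond.

Now the partners. The alkene is `[CH2:7]=[C:2](C)C`. C2 carries two methyl groups and no hydrogen, while C7 is a methylene end with two hydrogens. The two ends of the double bond are therefore substituted differently, and O9 has to bond to each of them.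

The peracid is `[O:6]=[C:1]([O:4][OH:9])c1cccc([N+](=O)[O-])c1`. C1 stands on a benzene ring, with the nitro group meta to it. C1 carries O6 as its carbonyl oxygen and O4 as a singly bonded oxygen. Following the chain outward, O4 is joined to O9, and O9 bears H9. O9 is the oxygen handed over to the alkene, and H9 travels the other way, from O9 to O6. The benzene ring, the nitro group and the two methyl groups hold no bond that changes.

New in `C[C:2]1(C)[CH2:7][O:9]1` is a three-membered ring of C2, C7 and O9, with the two methyl groups still on C2. In `[O:4]=[C:1]([OH:6])c1cccc([N+](=O)[O-])c1`, the carboxylic acid left from the peracid, O4 is now the carbonyl oxygen on C1, and O6 is the hydroxyl oxygen bearing the former H9.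

On geometries from B3LYP-D3(BJ)/def2-SVP throughout: electronic energies in the gas phase, with barriers from the separated molecules. The barrier of this step: 22.3 kcal/mol at M06-2X/def2-TZVP; 18.3 kcal/mol at ωB97M-V/def2-TZVP; the move, -4.0 kcal/mol. Its class, 176 steps computed alike, has a median of -3.9 kcal/mol for that change, with eight of ten from -4.4 kcal/mol to -3.1 kcal/mol: this step lies inside that span. The barrier at M06-2X/def2-TZVP with the class's median added came within 0.8 kcal/mol of the barrier at ωB97M-V/def2-TZVP in eight of ten or more of these steps: allow for as much on a next step of the class. For this step too the sum came within the allowance: 18.4 kcal/mol, 0.1 kcal/mol from its barrier at ωB97M-V/def2-TZVP; taken as it is, the barrier at M06-2X/def2-TZVP misses that at ωB97M-V/def2-TZVP by 4.0 kcal/mol; this step is itself among the 176 steps counted.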